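Start with what sits at the reacting atoms, straight off the drawing: `N#CC[CH2:2][c:3]1[n:4][o:9][c:7](=O)[o:5]1>>N#CC[CH2:2][N:4]=[C:3]=[O:5].O=[C:7]=[O:9]`. The step drawn here, read from left to right, is a loss of carbon dioxide from a dioxazolone to an isocyanate (the Lossen type).

The ring of the reactant has five atoms, in the order C3, N4, O9, C7, O5. C3 is the ring carbon carrying the side chain. Its three neighbours are C2, N4 and O5. C2 is a methylene group; another methylene group stands next to it, and a cyano group ends the chain. N4 carries no substituent, and its two neighbours are C3 and O9. O9 links N4 to C7. C7 is the carbonyl carbon of the ring: it bears a double-bonded oxygen outside the ring, and its ring neighbours are O9 and O5. O5 links C7 back to C3. Note for later: the cyano group and the methylene group beside it stay out of all this, with no bond changing in that part of the chain.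

Now the changes, three bonds breaking and one forming. C2-C3 breaks, which takes the chain off the ring carbon. C2-N4 forms, and that new bond puts the chain on nitrogen. N4-O9 breaks and C7-O5 breaks, which cuts the ring into two pieces: one holds C3, N4 and O5, the other holds C7, O9 and the carbonyl oxygen. C3-O5 rises to a double bond. O9-C7 rises to a double bond as well. The new molecules are `N#CC[CH2:2][N:4]=[C:3]=[O:5]`, where C3 has just N4 and O5 as neighbours, and `O=[C:7]=[O:9]`, built around C7.

In this class one molecule passes through the saddle point; level, geometries and harmonic frequencies: B3LYP-D3(BJ)/def2-SVP, gas phase; both barriers count from the reactant at its lowest located minimum. Vibrations keep half a quantum each even at absolute zero: the zero-point energy; its change on the way to the saddle point goes into the barrier. In electronic energy 38.0 kcal/mol, with zero-point energy 34.8 kcal/mol: this reaction's correction comes to -3.2 kcal/mol. Four in five of 233 counted reactions of the class show a correction from -3.3 kcal/mol to -3.0 kcal/mol, median -3.2 kcal/mol. A margin of 0.2 kcal/mol around the electronic barrier less 3.2 kcal/mol took in at least four in five of these reactions: keep it for a further reaction. Here: 38.0 kcal/mol less 3.2 kcal/mol leaves 34.8 kcal/mol, against 34.8 kcal/mol computed: 0.0 kcal/mol apart, inside the margin.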